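`C[N:9]=[C:5]=O.O[CH:6]=[O:3]`

Notes to self on a four-atom ring closure. Two bonds form here, N9-C6 and C5-O3, and nothing is drawn as breaking outright. Which other reactions change the same bonds, and how high do their barriers lie?

The structures come ahead of that. The isocyanate partner is `C[N:9]=[C:5]=O`, with a methyl group on N9 and with C5 held between N9 and an oxygen. The acid partner is `O[CH:6]=[O:3]`, where C6 carries one hydrogen, a hydroxyl group and the doubly bonded O3. The product is `C[N:9]1[C:5](=O)[O:3][C@@H:6]1O`. In the product drawing N9 is joined to C6 and C5 is joined to O3, so a four-membered ring closes, made of N9, C5, O3 and C6. C6-O3 drops to a single bond. N9-C5 drops to a single bond as well. The hydroxyl group stays on C6, the methyl group stays on N9, and the outer oxygen on C5 stays doubly bonded. At the saddle point the reacting atoms form a ring of four atoms.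

What do the members share?

The members of the class share this much: N9-C6 and C5-O3 form, and C6-O3 and N9-C5 change their bond order, from two reactant molecules, in the RGD1 data set, computed anew at B3LYP-D3(BJ)/def2-SVP. Nothing else is shared by rule. The numbers of the class are counted over the 34 reactions of this class from the RGD1 data set that we have computed anew, each with a path of our own that joins its two ends.

Convention for what comes next: unless something else is named, an energy here is an electronic energy at ωB97M-V/def2-TZVP on geometries from B3LYP-D3(BJ)/def2-SVP in the gas phase, and a barrier is counted from the complex of the two partners.

How close does a card like this get when it is tested on its own entries? That test returns a mean absolute error of 10.0 kcal/mol for the card's own estimate of the barrier in electronic energy (the median of the other members), each member left out in turn. I keep that number next to whatever the card says.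

Now the anchor. The card has a median barrier of the class of 41.6 kcal/mol in electronic energy above the complex of the two partners. Toward the bottom of the spread stands a 10th-percentile barrier of the class of 26.3 kcal/mol. For the energy change from end to end it has a median reaction energy of the class of 15.1 kcal/mol in electronic energy.

What does the card say for my case when my case is held out? As it turned out, the class card's estimate of 42.1 kcal/mol for the barrier in electronic energy above the complex of the two partners at ωB97M-V/def2-TZVP//B3LYP-D3(BJ)/def2-SVP in the gas phase, made without this reaction, came out 8.4 kcal/mol too high.

The reaction's own numbers go here. The computed path has a barrier of 33.7 kcal/mol in electronic energy above the complex of the two partners at ωB97M-V/def2-TZVP//B3LYP-D3(BJ)/def2-SVP in the gas phase. Across the whole step the calculation finds a reaction energy of 0.1 kcal/mol in electronic energy between the minima at the two ends of the path at ωB97M-V/def2-TZVP//B3LYP-D3(BJ)/def2-SVP in the gas phase. On where the saddle point lies along the path, this is an early transition state.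

Lengths to finish. How stretched are the two new bonds at the saddle points of the class? For C5-O3 the card holds a median C5-O3 length of 1.83 Å at the transition states of the class and a 10th-percentile C5-O3 length of 1.61 Å. For N9-C6 it holds a 90th-percentile N9-C6 length of 2.22 Å. For the nitrogen end of my case, the class card's estimate of 1.94 Å for N9-C6 at the transition state, made without this reaction, came out 0.08 Å too short. For the oxygen end, the class card's estimate of 1.84 Å for C5-O3 at the transition state, made without this reaction, came out 0.07 Å too long. The optimised saddle point itself shows 2.02 Å for N9-C6 and 1.77 Å for C5-O3 at the transition state.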